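Look at the two molecules on the board, `CC(C)O[C@H:7]1[CH2:6][C:8](c2ccccc2)=[N:2]1` and `FC(F)(F)O[C@H:7]1[CH2:6][C:8](c2ccccc2)=[N:2]1`. Each is a four-membered ring built from N2, C7, C6 and C8. A phenyl group sits on C8, which is doubly bonded to N2. C6 is a plain methylene between C8 and C7. C7 carries one hydrogen and an oxygen group, and that oxygen group is the one thing you will find changed: isopropoxy in one member, trifluoromethoxy in the other.

Where does the change sit relative to the reacting atoms? Right on one of them. Follow the atoms through the step, here for the isopropoxy member: `CC(C)O[C@H:7]1[CH2:6][C:8](c2ccccc2)=[N:2]1>>CC(C)O/[CH:7]=[N:2]/[C:8](c1ccccc1)=[CH2:6]`. C6-C7 breaks and the ring opens. C6-C8 rises to a double bond, N2-C7 rises to a double bond, and C8-N2 drops to a single bond. You end with the open chains `[CH2:6]=[C:8](/[N:2]=[CH:7]/OC(C)C)c1ccccc1` and `[CH2:6]=[C:8](/[N:2]=[CH:7]/OC(F)(F)F)c1ccccc1`, in which C6 is a terminal methylene on C8 and C7 keeps its oxygen group.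

So what would you expect from the structures alone? The forecaster reasoned that the isopropoxy oxygen would donate its lone pairs into the breaking C6-C7 bond at the transition state. The forecaster expected the trifluoromethoxy oxygen to give much less of that help. It reasoned that the three fluorines would pull on those lone pairs and on the whole group. The forecaster expected the isopropoxy member to open with a clearly lower barrier, and it expected lone-pair donation at the transition state to be the main source of the gap.

Energies are given in electronic energy at ωB97M-V/def2-TZVP//B3LYP-D3(BJ)/def2-SVP in the gas phase, unless something else is named, and a barrier is counted from the reactant at its lowest located minimum. On the order of the two members, the blind forecast that the isopropoxy member would have the lower barrier holds: the barrier in electronic energy above the reactant at its lowest located minimum at ωB97M-V/def2-TZVP//B3LYP-D3(BJ)/def2-SVP in the gas phase for the isopropoxy member, 24.2 kcal/mol, is lower than that for the trifluoromethoxy member, 30.6 kcal/mol. The blind forecast of 4.0 kcal/mol for the gap by which the isopropoxy member would lie below the other, both barriers taken in electronic energy above the reactant at its lowest located minimum at ωB97M-V/def2-TZVP//B3LYP-D3(BJ)/def2-SVP in the gas phase, came out 2.4 kcal/mol too small. In the calculation, the barrier in electronic energy above the reactant at its lowest located minimum at ωB97M-V/def2-TZVP//B3LYP-D3(BJ)/def2-SVP in the gas phase of the isopropoxy member lies 6.4 kcal/mol below that of the trifluoromethoxy member.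

Now go to the two transition states and ask what each looks like. By bond order is meant the Wiberg bond order in the IAO basis, by charge the IAO charge, at B3LYP-D3(BJ)/def2-SVP. The change sits on C7, and the bond on C7 that breaks is C6-C7. What length does it reach in each member? C6-C7 at the transition state of the trifluoromethoxy member, 2.08 Å, and that bond at the transition state of the isopropoxy member, 2.05 Å, are about the same. Where does each transition state lie between reactant and product? The transition state is central in both members.

What charge sits on the two carbons of that bond? On C6, the charge on C6 at the transition state of the trifluoromethoxy member, -0.37 e, is more positive than that at the transition state of the isopropoxy member, -0.40 e. At C7, the carbon that carries the group, the calculation has a charge of 0.23 e on C7 at the transition state of the isopropoxy member beside a charge of 0.21 e on C7 at the transition state of the trifluoromethoxy member.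

Where does each step end? The reaction energy in electronic energy between the separate, relaxed molecules of the two sides at ωB97M-V/def2-TZVP//B3LYP-D3(BJ)/def2-SVP in the gas phase for the isopropoxy member, -9.5 kcal/mol, is lower than that for the trifluoromethoxy member, -1.8 kcal/mol. Now set one further pair of barriers side by side. The barrier in electronic energy above the reactant at its lowest located minimum at B3LYP-D3(BJ)/def2-SVP in the gas phase for the trifluoromethoxy member, 27.1 kcal/mol, is higher than that for the isopropoxy member, 21.3 kcal/mol.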